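Look at the board with me: `Clc1c(cc2c(c1)n([C@H]1O[C@H](CSC)[C@H]([C@@H]1OC(C)=O)OC(C)=O)[c:1]([Cl:9])n2)Cl.c1n[n-:5]cc1>>c1c[n:5](-[c:1]2n(c3c(n2)cc(c(c3)Cl)Cl)[C@@H]2[C@H]([C@@H]([C@@H](CSC)O2)OC(=O)C)OC(=O)C)nc1.[Cl-:9]`. The change drawn is an attack of an anionic nucleophile on a halogen-bearing aromatic carbon.

Imagine you see only these structures. What comes to mind at once? The forecaster reasoned that C1 should be fairly electrophilic. The neighbouring ring nitrogen should be able to take up negative charge during the addition. The two chlorine atoms on the benzo ring were thought to help by spreading that charge. The forecaster thought the sugar would add some inductive pull. It would also obstruct the attacking ring.

And the nucleophile? The forecaster judged the pyrazolide a delocalised and rather weak one. In the gas phase the bare anion should sit strongly bound against the sugar and its esters. That binding would have to be given up on reaching the transition state, which should raise the barrier. Chloride, on the other hand, should be a good leaving group. The forecaster argued that the step should release energy, so the transition state should not be very late.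

The forecaster inferred a figure for the barrier from these points. What about the two bonds? The forecaster pictured C1-N5 in the transition structure as well shortened, but longer than a normal single bond. The forecaster expected C1-Cl9 to be clearly stretched there, with the chloride substantially but incompletely lost.

Now for the calculation. Behind the geometries and energies stands OrbMol v2 (a neural network potential). Energies are gas-phase electronic energy, counted from the complex of both partners.

How high is the climb? The computation gives an 11.6 kcal/mol barrier. The blind forecast of 15.0 kcal/mol for the barrier lay 3.4 kcal/mol too high. For the step as a whole, you get a -28.2 kcal/mol reaction energy, between the two end minima, where the products stay together as one complex. A single conformer and arrangement of the partners was followed, and a lower one may exist.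

Next, the geometry. In this step C1-N5 forms and C1-Cl9 breaks. Wiberg bond orders and charges are from GFN2-xTB.

Take C1-N5. The saddle point carries a bond order of 0.36 for C1-N5 at the transition state. The optimised structure shows C1-N5 of length 2.02 Å at the saddle. The forecast of 1.85 Å for C1-N5 was 0.17 Å too short. For comparison, the product has C1-N5 of length 1.40 Å at the product end of the path.

What about C1-Cl9? The reactant shows C1-Cl9 of length 1.71 Å at the start of the path. At the transition state you find a bond order of 0.96 for C1-Cl9 at the saddle point. The same structure has C1-Cl9 measuring 1.74 Å at the transition state. The guess of 2.05 Å for C1-Cl9 turned out 0.31 Å too long. The potential aims to copy ωB97M-V with def2-TZVPD. To match DFT on like steps, the energy of the saddle point was lowered by three tenths of a kcal/mol.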